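Start with the two molecules as drawn. The nitrile oxide `N#C[C:6]#[N+:1][O-:7]` ends in carbon C6 on one side and oxygen O7 on the other, with N1 between them, and a cyano group sits on C6. Its partner `COC(=O)[CH:8]=[C:5](C)C` has a double bond between C5 and C8. C8 carries the ester group and one hydrogen, while C5 carries two methyl groups and no hydrogen.

Which end of the nitrile oxide goes to which end of the double bond? Two pairings are possible, and each closes a ring of five atoms. In the path named methoxycarbonyl-bearing carbon at oxygen, `N#C[C:6]#[N+:1][O-:7].COC(=O)[CH:8]=[C:5](C)C>>COC(=O)[C@@H:8]1[O:7][N:1]=[C:6](C#N)[C:5]1(C)C`, C6-C5 and O7-C8 form. In that product the carbon with the two methyl groups is joined to C6. In the path named methoxycarbonyl-bearing carbon at carbon, `N#C[C:6]#[N+:1][O-:7].COC(=O)[CH:8]=[C:5](C)C>>COC(=O)[C@@H:8]1[C:6](C#N)=[N:1][O:7][C:5]1(C)C`, C6-C8 and O7-C5 form. In this product the same carbon is joined to O7. As drawn, C5-C8 drops to a single bond in both products, and the triple bond C6-N1 becomes a double bond.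

What would the structures alone lead one to expect? The forecaster reasoned that the cyano group would make the nitrile oxide electrophilic at C6, and it mistook C5 for the more nucleophilic end of the double bond, which in this unsaturated ester is C8. On that mistaken premise, the forecaster thought that electronic grounds alone would pair C6 with C5 and O7 with C8. It argued that a C6-C5 bond would build a quaternary carbon beside the cyano-bearing C6, and it reasoned that the small oxygen end would tolerate the two methyl groups on C5. The forecaster judged that this penalty would outweigh the supposed electronic preference. The forecaster expected that the methoxycarbonyl-bearing carbon at carbon path would have the lower barrier, and it judged that the gap would come from that balance.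

Now the barriers. Energies are given in electronic energy at ωB97M-V/def2-TZVP//B3LYP-D3(BJ)/def2-SVP in the gas phase, unless something else is named, and a barrier is counted from the separated molecules. For the order of the two paths, the blind forecast that the methoxycarbonyl-bearing carbon at carbon path would have the lower barrier holds: the barrier in electronic energy above the separated molecules at ωB97M-V/def2-TZVP//B3LYP-D3(BJ)/def2-SVP in the gas phase on the methoxycarbonyl-bearing carbon at oxygen path, 14.7 kcal/mol, is higher than that on the methoxycarbonyl-bearing carbon at carbon path, 11.7 kcal/mol. The blind forecast of 3.0 kcal/mol for the gap by which the methoxycarbonyl-bearing carbon at carbon path would lie below the other, both barriers taken in electronic energy above the separated molecules at ωB97M-V/def2-TZVP//B3LYP-D3(BJ)/def2-SVP in the gas phase, came out exactly right, which counts as a hit.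

Where does that leave the fork? The methoxycarbonyl-bearing carbon at carbon path is favoured over the methoxycarbonyl-bearing carbon at oxygen path, of the paths computed, and the barrier in electronic energy above the separated molecules at ωB97M-V/def2-TZVP//B3LYP-D3(BJ)/def2-SVP in the gas phase of the methoxycarbonyl-bearing carbon at oxygen path lies 3.0 kcal/mol above that of the methoxycarbonyl-bearing carbon at carbon path.

What do the two transition states look like? In each, the reacting atoms form a ring of five, and the question is how far apart the forming pairs still stand. Bond orders are Wiberg bond orders in the IAO basis and charges are IAO charges, at B3LYP-D3(BJ)/def2-SVP. The saddle point of the methoxycarbonyl-bearing carbon at carbon path shows C6-C8 at 2.24 Å and O7-C5 at 2.35 Å at the transition state of the methoxycarbonyl-bearing carbon at carbon path. That of the methoxycarbonyl-bearing carbon at oxygen path shows C6-C5 at 2.18 Å and O7-C8 at 2.36 Å at the transition state of the methoxycarbonyl-bearing carbon at oxygen path. The transition state is early in both paths.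

Where does the charge sit at these two saddle points? At the nitrile oxide carbon, the charge on C6 at the transition state of the methoxycarbonyl-bearing carbon at carbon path, 0.00 e, and that at the transition state of the methoxycarbonyl-bearing carbon at oxygen path, -0.01 e, are about the same. At the oxygen end, the charge on O7 at the transition state of the methoxycarbonyl-bearing carbon at oxygen path, -0.24 e, is more positive than that at the transition state of the methoxycarbonyl-bearing carbon at carbon path, -0.28 e. Among the alkene carbons, the methoxycarbonyl-bearing carbon at carbon path has C8 with a charge of -0.22 e at the transition state of the methoxycarbonyl-bearing carbon at carbon path and C5 with a charge of 0.12 e. The methoxycarbonyl-bearing carbon at oxygen path has C8 with a charge of -0.17 e at the transition state of the methoxycarbonyl-bearing carbon at oxygen path and C5 with a charge of 0.06 e.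

What do the two products show? Each is a five-membered ring with the cyano group on C6 and the ester group on C8. Between these two rings, the reaction energy in electronic energy between the separate, relaxed molecules of the two sides at ωB97M-V/def2-TZVP//B3LYP-D3(BJ)/def2-SVP in the gas phase on the methoxycarbonyl-bearing carbon at oxygen path, -47.6 kcal/mol, is higher than that on the methoxycarbonyl-bearing carbon at carbon path, -51.5 kcal/mol.

A second pair of barriers comes from the method used for the geometries, and the barrier in electronic energy above the separated molecules at B3LYP-D3(BJ)/def2-SVP in the gas phase on the methoxycarbonyl-bearing carbon at carbon path, 8.2 kcal/mol, is lower than that on the methoxycarbonyl-bearing carbon at oxygen path, 11.3 kcal/mol.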